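`CC(C)(C)c1cc[c:6]([CH2:7][N:8]([C:2](C)=[O:1])[c:3]2ccc(C(=O)NO)c[cH:5]2)[cH:4]c1`

Beside C2-N8 sit the acetyl group, with O1 and a methyl on C2, and on N8 a benzyl arm through C7 and an aromatic ring through C3. You asked what it costs to turn that bond, and the answer begins with the drawing: `CC(C)(C)c1cc[c:6]([CH2:7][N:8]([C:2](C)=[O:1])[c:3]2ccc(C(=O)NO)c[cH:5]2)[cH:4]c1`. What happens here is a rotation around the bond from carbon to nitrogen of an N-aryl amide. The ring on C3 carries a hydroxamic acid group at its para position, and the ring on C6 carries a tert-butyl group at its para position. The source of both energies and geometries is the neural network potential OrbMol v2. Before we open those results, let us hear the forecast.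

The forecaster was given a note on the starting form, the drawing and the kind of step, and no number. The forecaster reasoned that turning C2-N8 cost mainly the donation of the N8 lone pair into the carbonyl, a donation lost at full twist. That donation already looked weakened, as N8 also shared its lone pair with the aryl ring, and the para carbonyl substituent pulled electron density further. Crowding on the fully substituted N8 also destabilised the start, and the forecaster placed the barrier under that of a simple dialkyl acetamide. In the starting form, the forecaster pictured the ring on C3 beside the acetyl methyl and roughly perpendicular to the amide plane, keeping the carbonyl oxygen away from the pi cloud of the ring. In the final form, the forecaster saw lone-pair repulsion between O1 and the ring, with the benzyl group facing the methyl; some attraction from hydrogens on C4 or C5 recovered only part of that cost, and the end was judged to lie above the start. At the saddle, the forecaster pictured lost conjugation stretching C2-N8 and N8 turning pyramidal.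

Now open the calculation. The side of O1 is held by C7 in the starting form and by C3 in the final form. The dihedral angle O1-C2-N8-C7 passes from about -5° in the starting form to 89° at the top of the barrier and to about 170° in the final form. The dihedral angle O1-C2-N8-C3 moves from about -165° in the starting form to -85° at the top of the barrier and to about 0° in the final form. C2-N8 is 1.37 Å in the starting form, 1.44 Å at the top of the barrier and 1.39 Å in the final form. For the axis at the saddle point the guess, 1.44 Å, equals what was computed. The angle sum at N8 is 358° in the starting form, about 360° at the top of the barrier and 360° in the final form. N8 stays flat at this saddle, so the guess that it would turn pyramidal did not hold. At the top of the barrier C2-O1 stands at 1.20 Å; it is 1.22 Å in the starting form and 1.21 Å in the final form. A turn about C7-C6 comes with the motion: at the top of the barrier the torsion N8-C7-C6-C4 comes to -151°; it is about -100° in the starting form and about 180° in the final form. N8-C3 turns as well on the way: the tilt about N8-C3, counted from flat, reads about 0° at the top of the barrier, against about 65° in the starting form and about 35° in the final form. OrbMol v2 imitates ωB97M-V with def2-TZVPD.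

Now to your question itself. The scale is gas-phase electronic energy, from the starting form. The turn costs a 14.3 kcal/mol barrier. The barrier belongs to a single initial conformer. On the barrier the forecaster gave 14.5 kcal/mol, which is 0.2 kcal/mol too high. The step ends 1.5 kcal/mol above its start, leaving a return barrier of 12.8 kcal/mol. On the end minus the start the forecaster gave 2.0 kcal/mol, which is 0.5 kcal/mol too high. Just one of the two paths over the top was computed.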